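`C[C:9](O)=[O:6].N[N:8]=[C:5]=O`

The bonds that have to change join C9, O6, N8 and C5 in `C[C:9](O)=[O:6].N[N:8]=[C:5]=O>>C[C@@:9]1(O)[O:6][C:5](=O)[N:8]1N`. Sorted by what happens to the bonds, this step stands with steps that start from two molecules, from a public data set, recomputed alike, in which likewise a carbon-nitrogen bond forms, a carbon-oxygen bond forms, a carbon-nitrogen double bond becomes a single bond and a carbon-oxygen double bond becomes a single bond. The sorting looks at the changing bonds and at which of them share an atom, at nothing beyond in the molecules; the members hold up to 9 non-hydrogen atoms.

One partner is acetic acid, `C[C:9](=[O:6])O`, and the other is an isocyanate with an amino group on its nitrogen, `N[N:8]=[C:5]=O`. In the acid, C9 is the carbonyl carbon: it bears the methyl group and the hydroxyl group, and its double bond goes to O6. In the isocyanate, C5 is the carbon between N8 and an oxygen with no label, with a double bond to each, and N8 carries the amino group. Two bonds form. C9-N8 forms between the acid carbon and the isocyanate nitrogen, and O6-C5 forms between the carbonyl oxygen of the acid and the isocyanate carbon. C9-O6 drops to a single bond, and N8-C5 drops to a single bond. New in the product is a four-membered ring of C9, O6, C5 and N8. C9 now bears the methyl group, the hydroxyl group, O6 and N8, and it is a stereocentre as drawn. C5 is a ring carbonyl carbon, and N8 is a ring nitrogen bearing the amino group.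

Geometries from B3LYP-D3(BJ)/def2-SVP; on them electronic energies in the gas phase, barriers from the separated molecules. From B3LYP-D3(BJ)/def2-SVP to ωB97M-V/def2-TZVP this step's barrier goes from 21.9 kcal/mol to 23.1 kcal/mol: by +1.2 kcal/mol. In its class, 88 steps computed alike, the same change comes to +1.0 kcal/mol in the median and to between -0.4 kcal/mol and +2.4 kcal/mol in eight of ten: this step lies inside that span. The class's median move, +1.0 kcal/mol, is smaller than the allowance, so it is the allowance that counts; what carries over to a next step computed alike is the barrier at B3LYP-D3(BJ)/def2-SVP plus the class's median, with an allowance of 1.4 kcal/mol, as an estimate of the barrier at ωB97M-V/def2-TZVP: the sum lay that near in eight of ten or more of the steps counted. If nothing is added, this step's barrier at B3LYP-D3(BJ)/def2-SVP is 1.2 kcal/mol off the one at ωB97M-V/def2-TZVP; adding the median gives 22.9 kcal/mol and leaves 0.2 kcal/mol: within the allowance. This step is one of the 88 steps counted.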